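Three bonds concern you in `c1csc([C:8]#[CH:5])c1.C1CO[BH:4]O1>>c1csc([C:8](=[CH2:5])[B:4]2OCCO2)c1`: C8-B4 and C5-H4 form, and B4-H4 breaks. The step drawn here, read from left to right, is a hydroboration of an alkyne by a free monomeric borane, boron and hydrogen adding to one side over four centres. Partner A is `[CH:5]#[C:8]c1cccs1`, which bears C5 and C8, and partner B is `[BH:4]1OCCO1`, which bears H4 and B4.

Now look at the neighbours of the reacting atoms. C8 carries the five-membered sulfur ring, C5 carries its own hydrogen, and B4 stands in a five-membered ring between two oxygens. The C8-C5 triple bond is drawn as a double bond in the product.

So what is open? Does the path stop at an intermediate, or does it cross a single saddle point? The path has a single stage.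

Which pairing of frontier orbitals lies closer in energy? For the two ways of matching the partners, the gap from the HOMO of partner B to the LUMO of partner A at B3LYP-D3(BJ)/def2-SVP, 6.5 eV, is smaller than the gap from the HOMO of partner A to the LUMO of partner B at B3LYP-D3(BJ)/def2-SVP, 7.1 eV.

Now the saddle point itself. How long are the bonds there? The optimised structure has lengths of 1.80 Å for C8-B4 and 1.67 Å for C5-H4 and 1.27 Å for B4-H4 at the transition state. Compare B4-H4 measuring 1.20 Å at the reactant end of the path. The new bonds settle with C8-B4 measuring 1.56 Å at the product end of the path and C5-H4 measuring 1.09 Å.

How far has each bond come? You need a yardstick for that. Here, by bond order is meant the Wiberg bond order in the IAO basis, by charge the IAO charge, at B3LYP-D3(BJ)/def2-SVP. In the calculation, C8-B4 has made 49% of its change in bond order at the transition state, and C5-H4 has made 19% of its change in bond order. For the breaking bond, B4-H4 has made 33% of its change in bond order. Which of the two new bonds has come further? At the transition state, C5-H4 is less advanced than C8-B4.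

Where does this point lie between reactant and product? The saddle point is early, and on average the three forming and breaking bonds stand at 33% of their change in bond order at the transition state.

How high is the climb? For the energies, unless the sentence names something else, read every energy as electronic energy at ωB97X-D/def2-SVP on geometries from B3LYP-D3(BJ)/def2-SVP in the gas phase and every barrier as measured from the separated molecules. The calculation gives a barrier that comes to 29.2 kcal/mol above the separated molecules, in electronic energy at ωB97X-D/def2-SVP//B3LYP-D3(BJ)/def2-SVP in the gas phase.

And where does the step end? It closes with a -54.3 kcal/mol reaction energy between the separate, relaxed molecules of the two sides, in electronic energy at ωB97X-D/def2-SVP//B3LYP-D3(BJ)/def2-SVP in the gas phase.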